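The 4-pyridyl member reacts as `c1ccc([C:5]2=[C:7](c3ccncc3)[C:6](=[O:8])[C:2](=[O:4])[O:10]2)cc1>>[O+:4]#[C-:2].c1ccc([C:5](=[O:10])[C:7](c2ccncc2)=[C:6]=[O:8])cc1`, and the cyclobutyl member as `c1ccc([C:5]2=[C:7](C3CCC3)[C:6](=[O:8])[C:2](=[O:4])[O:10]2)cc1>>[O+:4]#[C-:2].c1ccc([C:5](=[O:10])[C:7](C2CCC2)=[C:6]=[O:8])cc1`. As drawn, from left to right, either reaction is a loss of carbon monoxide from a furan-2,3-dione to an alpha-oxoketene.

The single change between the two structures is the group on C7: a pyridine ring joined through the carbon para to its nitrogen in the 4-pyridyl member, a four-membered carbon ring in the cyclobutyl member. All the other atoms are common to the two reactants. Each reactant has a five-membered ring made of O10, C2, C6, C7 and C5. C2 carries the carbonyl oxygen O4 and is bonded to the ring oxygen O10, while C6 carries the carbonyl oxygen O8. C5 bears a phenyl group and is joined to C7 by a double bond.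

Two bonds break, O10-C2 and C2-C6, and no bond forms between atoms not already joined. C2 leaves with O4 as carbon monoxide, and C2-O4 rises to a triple bond. The ring is open in the remaining fragment, where O10-C5 rises to a double bond and gives a benzoyl carbonyl. C7-C5 drops to a single bond, and C6-C7 rises to a double bond. The varied group stands on C7, an atom that neither breaking bond touches. C7 is directly bonded to C6, which loses its bond to C2. In the ketene product of each member, C7 bears the benzoyl group and the varied group.

A barrier means, for both members, the height above the reactant at its lowest located minimum; every barrier below is an electronic energy at B3LYP-D3(BJ)/def2-SVP; which barrier is the lower is said only for gaps over 1.0 kcal/mol; no structure is optimised anew in the solvent model: the geometries are the gas-phase ones. In the gas phase one finds a barrier of 33.1 kcal/mol for the 4-pyridyl member and of 34.2 kcal/mol for the cyclobutyl member; between the two lies a gap of 1.1 kcal/mol, the 4-pyridyl member being the lower. The 4-pyridyl member comes to a barrier of 36.0 kcal/mol in a conductor-like polarizable continuum model of acetonitrile, the cyclobutyl member to one of 37.1 kcal/mol: the two lie 1.1 kcal/mol apart, and the 4-pyridyl member has the lower barrier. The barriers move by +2.9 kcal/mol for the 4-pyridyl member and by +2.9 kcal/mol for the cyclobutyl member between the gas phase and the conductor-like model of acetonitrile: taken as the cyclobutyl member's barrier less the 4-pyridyl member's, the gap is +1.1 kcal/mol before the change and after, no move to the tenth. Across 345 counted pairs of 238 reactions in this class, a barrier's move has a median size of 3.0 kcal/mol, a gap's move one of 0.4 kcal/mol, and eight of ten gaps move by no more than 0.9 kcal/mol; where the gap is called in the gas phase, in 196 pairs, the order holds in the conductor-like model of acetonitrile in 183, turns in none and is too close to call in 13; the count holds this pair too. If a further pair of this class is in question, the gap in the gas phase carries over to the conductor-like model of acetonitrile as it is, within 0.9 kcal/mol in eight cases of ten; against a gap's 0.4 kcal/mol, a barrier's own median move is 3.0 kcal/mol: twice as much or more; what is counted is how the change of medium carries through a pair, not the error of the continuum model. This pair's gap moves by 0.0 kcal/mol, within the 0.9 kcal/mol that eight of ten keep; and the order stands: the lower barrier is the 4-pyridyl member's in the gas phase and in the conductor-like model of acetonitrile.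

How often such an estimate holds was counted on some computed cases of the class; for further cases it may hold less often.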